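In `COC(=O)C[C-:3]([N+:8]#[C:9]C)[C:4](C)=[O:2]>>COC(=O)C[c:3]1[n:8][c:9](C)[o:2][c:4]1C` one bond has to be made, C9-O2, and none has to be broken. The new bond closes a ring between the carbon at the end of the triple bond and the oxygen of the ketone carbonyl.

The step drawn here, read from left to right, is a ring closure of a C-acyl nitrile ylide to an oxazole.

What is the molecule on the left? It is an open chain with two formal charges, minus on C3 and plus on N8, and the molecule as a whole is neutral. N8 carries a triple bond to C9, and C4 carries a double bond to O2.

What is the molecule on the right? It is a five-membered ring of O2, C9, N8, C3 and C4, with no formal charge on any atom. O2, a carbonyl oxygen on the left, is now a ring oxygen bonded to both C9 and C4.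

Which drawn bond orders differ between the two sides? With the ring written in alternating single and double bonds, C4-O2 drops to a single bond and C3-C4 rises to a double bond. C9-N8, triple on the left, is double on the right.

What sits at the reacting atoms? C9 carries a methyl group, and C4 carries another. C3 carries a methylene group, which leads on to a methyl ester.

A single level serves throughout, B3LYP-D3(BJ)/def2-SVP in the gas phase, for geometries and harmonic frequencies too; both reaction energies are differences between the reactant and the product, each at its lowest located minimum, product side less reactant side; the class is one in which one molecule becomes another. A correction of +2.5 kcal/mol leads from this step's reaction energy of -40.0 kcal/mol in electronic energy to -37.5 kcal/mol with zero-point energy. The correction is a change in zero-point energy, the energy that every vibration keeps even at absolute zero: no molecule is gained or lost here, so the correction reflects stiffer or softer vibrations, not more or fewer of them. Class aside, over 17,607 computed steps in which one molecule becomes another, none larger than 26 non-hydrogen atoms, the correction has a median of 0.0 kcal/mol, and four in five lie between -0.9 kcal/mol and +1.9 kcal/mol; for a step whose class is not counted, that gives the rule by the count of molecules: the electronic reaction energy as it stands, margin 1.9 kcal/mol. In this one class 54 steps are counted: median correction +2.2 kcal/mol, four fifths of them between +1.8 kcal/mol and +2.5 kcal/mol; the step told here stands at the upper end of that range. Knowing the class sharpens the estimate: add 2.2 kcal/mol to the electronic reaction energy of a further step to reach the one with zero-point energy, margin 0.4 kcal/mol (how far that range reaches from its median: at least four in five of the counted steps stay within that margin); both margins are on the correction between the two kinds of energy, neither on the level's own error. This step by the count of molecules: -40.0 kcal/mol unchanged, against -37.5 kcal/mol from the calculation, a gap of 2.5 kcal/mol, outside the count's margin of 1.9 kcal/mol. By the class's median, -40.0 kcal/mol plus 2.2 kcal/mol, the estimate for this step is -37.8 kcal/mol: a gap of 0.3 kcal/mol to the computed -37.5 kcal/mol, inside the class's margin of 0.4 kcal/mol; on this step the class's rule is the closer of the two. With the geometries unchanged, a better level, ωB97M-V/def2-TZVP, gives this step an electronic reaction energy of -48.8 kcal/mol.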